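`CC(C)C/[C:2](=[CH:4]/[O:7][C:3](C)=O)[C:9](C)=[O:1]>>CC(C)C/[C:2]([CH:4]=[O:7])=[C:9](\C)[O:1][C:3](C)=O`

`C[C:3](=O)[O:7]/[CH:4]=[C:2](/CC#N)[C:9](C)=[O:1]>>C[C:3](=O)[O:1]/[C:9](C)=[C:2](/CC#N)[CH:4]=[O:7]`

Each of the two reactions drawn here, read from left to right, is a 1,5-shift of an acyl group between the two oxygens of an enol ester of a 1,3-dicarbonyl compound.

The two structures differ at one position: C2 carries an isobutyl group in the isobutyl member and a cyanomethyl group, a methylene linked to a cyano group, in the cyanomethyl member. Each reactant is an enol acetate: C2 is doubly bonded to C4, which carries the acetate oxygen O7, and singly bonded to C9, the carbonyl carbon of a methyl ketone whose oxygen is O1. The acetyl carbon C3, with its methyl group and carbonyl oxygen, is bonded to O7 in the reactant. In both reactions O1-C3 forms and O7-C3 breaks. Along the chain between the two oxygens, C4-O7 rises to a double bond, C2-C4 drops to a single bond, C9-C2 rises to a double bond, and O1-C9 drops to a single bond. The varied group is attached to C2, the atom in the middle of that chain. C2 is an end of neither O1-C3 nor O7-C3; it stands next to C4 and C9. Each product is an aldehyde at C4, with O7 as its oxygen, and an enol acetate through O1 on C9, with the isobutyl or cyanomethyl group on C2.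

At 1.0 kcal/mol or less a gap counts as too close to call; both kinds of energy rest on the geometries computed at B3LYP-D3(BJ)/def2-SVP, and the harmonic frequencies are computed there too; the two barriers have the same kind of zero: the reactant at its lowest located minimum; the level B3LYP-D3(BJ)/def2-SVP and the gas phase apply to every barrier here; zero-point-corrected means that the zero-point energy of the harmonic vibrations is added to the electronic energy.

The barriers in electronic energy are 16.6 kcal/mol for the isobutyl member and 18.0 kcal/mol for the cyanomethyl member; between the two lies a gap of 1.4 kcal/mol, the isobutyl member being the lower.

In the zero-point-corrected energy, the isobutyl member has a barrier of 15.8 kcal/mol and the cyanomethyl member one of 17.2 kcal/mol; the gap is 1.4 kcal/mol, and the lower barrier is the isobutyl member's.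

Going from electronic energy to the zero-point-corrected energy, the barrier of the isobutyl member moves by -0.8 kcal/mol, that of the cyanomethyl member by -0.8 kcal/mol; the gap, the cyanomethyl member's barrier less the isobutyl member's, stays at +1.4 kcal/mol: unchanged to the tenth.

With 311 pairs of 235 reactions of this class counted, a gap moves by 0.2 kcal/mol in the median where a barrier moves by 0.6 kcal/mol (sizes alone), and by 0.3 kcal/mol or less in eight pairs of ten; where the gap is called in electronic energy, in 175 pairs, the order holds in the zero-point-corrected energy in 168, turns in none and is too close to call in 7; this pair is one of those counted.

Turning to a further pair of the class, what the gap is in electronic energy serves as the estimate in the zero-point-corrected energy, and eight of ten stay within 0.3 kcal/mol of that; a barrier by itself moves by 0.6 kcal/mol in the median, at least twice as far as a gap (0.2 kcal/mol); these numbers leave aside how near the harmonic treatment comes to the truth.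

For this pair the gap's move is 0.0 kcal/mol: within the 0.3 kcal/mol that covers eight cases of ten; the order of the two holds, with the isobutyl member the lower in electronic energy as in the zero-point-corrected energy.

How often such an estimate holds was counted on some computed cases of the class; for further cases it may hold less often.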